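The drawn step is `C[C:6](=O)[O:5]/[C:4](C)=[N:8]/c1cccc(F)c1>>C[C:6](=O)[N:8](c1cccc(F)c1)[C:4](C)=[O:5]`. As drawn, from left to right, this step is a Mumm rearrangement. Three groups flank the reacting atoms of the reactant, an isoimide: a methyl group on C4, an acetyl group on O5 and a fluorinated phenyl ring on N8. C4 stands between O5, joined by a single bond, and N8, joined by a double bond. O5 links C4 to C6, the acetyl carbon, which carries a methyl group and a carbonyl oxygen of its own. The fluorine on the phenyl ring stands meta to the carbon attached to N8. The atoms C6, O5, C4 and N8 form an open chain, with three bonds from C6 to N8. In the product, an imide, N8 carries three substituents: the fluorinated phenyl ring and two acetyl groups, whose carbonyl carbons are C4 and C6. O5 is the carbonyl oxygen on C4. N8-C6 forms and O5-C6 breaks. C4-N8 drops to a single bond, and C4-O5 rises to a double bond. A solvent model enters by single points alone, on the geometries optimised in the gas phase; every barrier here is an electronic energy at B3LYP-D3(BJ)/def2-SVP; a barrier is counted from the reactant at its lowest located minimum. The barrier of this step is 17.0 kcal/mol in a conductor-like polarizable continuum model of acetonitrile, 16.3 kcal/mol in the SMD (solvation model based on density) continuum model of acetonitrile, a shift of -0.7 kcal/mol with the change of model. Taking the 155 counted steps of the class together, the shift of the barrier has -0.5 kcal/mol as its median and -0.8 kcal/mol to -0.3 kcal/mol as the span of eight in ten; this step, itself counted, lies within that span. Should a further step of the class come up, the barrier in the conductor-like model of acetonitrile less 0.5 kcal/mol serves as the estimate of the one in the SMD model of acetonitrile; that estimate has a margin of 0.3 kcal/mol, the span's greatest distance from the median; the margin takes up the spread of the shift: how near a continuum model comes to a real solvent is another matter; with 0.3 kcal/mol of margin on 0.5 kcal/mol, eight cases of ten share the sign of the shift, while its size runs from -0.8 kcal/mol to -0.3 kcal/mol. For the step at hand, 17.0 kcal/mol less 0.5 kcal/mol gives 16.5 kcal/mol; in the SMD model of acetonitrile the calculation finds 16.3 kcal/mol, and that leaves 0.2 kcal/mol, inside the margin; had nothing been taken off, 0.7 kcal/mol would lie between the two.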